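What sits on the reacting atoms in `O=[S:3]1(=O)[CH2:5][CH:4]=[CH:1][CH:6]=[C:9](c2ccoc2)[CH2:2]1>>O=[S:3]=O.c1cc([C:9](/[CH:6]=[CH:1]\[CH:4]=[CH2:5])=[CH2:2])co1`? The sulfur S3 carries two oxygens, each drawn with a double bond, and in the seven-membered ring it is bonded to two methylene carbons, C5 and C2. The step drawn here, read from left to right, is a cheletropic loss of sulfur dioxide from a 2,7-dihydrothiepine 1,1-dioxide to a hexa-1,3,5-triene whose middle double bond is cis along the chain. Take the ring atoms in turn from C5. C5 is bonded to C4, C4 is joined by a double bond to C1, C1 has a single bond to C6, and C6 is joined by a double bond to C9. C4, C1 and C6 bear one hydrogen each. C9 is bonded to C2 and also bears a furan ring, attached through a ring carbon that is one atom removed from the carbon next to the ring oxygen. Which bonds change? C5-S3 and C2-S3 break. C5-C4, C1-C6 and C9-C2 each rise to a double bond, while C4-C1 and C6-C9 each drop to a single bond. What is new in the products? In `[CH2:5]=[CH:4]/[CH:1]=[CH:6]\[C:9](=[CH2:2])c1ccoc1`, C5 and C2 are the two methylene ends of a chain of six carbons, and S3 bears its two oxygens alone, as `O=S=O`. B3LYP-D3(BJ)/def2-SVP, gas phase, for energies, geometries and harmonic frequencies alike; in this class one molecule passes through the saddle point, and both barriers count from the reactant at its lowest located minimum. Zero-point energy is what a molecule's vibrations keep at absolute zero; a barrier takes in its change from starting point to saddle point. This step's barrier: 20.4 kcal/mol in electronic energy, 17.8 kcal/mol with zero-point energy; the correction is -2.6 kcal/mol. The class is counted over 109 steps: their median correction is -2.7 kcal/mol, and four in five of them fall between -3.0 kcal/mol and -2.5 kcal/mol; the step told here lies inside that range. For a further step of the class: its electronic barrier less 2.7 kcal/mol, margin 0.3 kcal/mol: enough in at least four of five counted steps. Tried on this step: 20.4 kcal/mol with 2.7 kcal/mol taken off comes to 17.7 kcal/mol; the calculation gives 17.8 kcal/mol: 0.1 kcal/mol off, inside the margin. With the geometries unchanged, a better level, ωB97M-V/def2-TZVP, gives this step an electronic barrier of 37.3 kcal/mol.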